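`COC(=O)c1ccc([CH2:4][CH2:1][O:9][CH:3]=[O:6])cc1>>COC(=O)c1ccc([CH:4]=[CH2:1])cc1.[O:9]=[CH:3][OH:6]`

`c1coc([CH2:4][CH2:1][O:9][CH:3]=[O:6])n1>>[OH:6][CH:3]=[O:9].c1coc([CH:4]=[CH2:1])n1`

As drawn, from left to right, either reaction is an ester pyrolysis (syn elimination of an acid from a carboxylic or carbonic ester).

Same in both: a formate ester on a two-carbon chain. C1 is the methylene carbon bonded to O9, and C4 is the methylene carbon that carries the ring group. O9 sits on the formyl carbon C3, and C3 carries the carbonyl oxygen O6. H4 is one of the hydrogens on C4.

The bond changes are shared as well. H4-O6 forms, H4-C4 breaks and C1-O9 breaks. C4-C1 rises to a double bond, O9-C3 rises to a double bond, and C3-O6 drops to a single bond. C4, H4, O6, C3, O9 and C1 form a ring of six atoms at the transition state.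

The one group that is changed is the group on C4. In the 4-(methoxycarbonyl)phenyl member it is a benzene ring, bonded to C4 through one ring carbon, with a methyl ester para to that carbon. In the oxazol-2-yl member it is a five-membered oxazole ring, bonded to C4 through the ring carbon between its oxygen and its nitrogen. Either way the group stands directly on the atom whose bond to H4 breaks.

Products: formic acid, made of H4, O6, C3 and O9, and an alkene. That alkene is a vinylbenzene with the methyl ester para to the vinyl group in the 4-(methoxycarbonyl)phenyl member, and a vinyl oxazole in the oxazol-2-yl member.

One set of geometries, from B3LYP-D3(BJ)/def2-SVP, serves both kinds of energy, and the harmonic frequencies come from there too; every barrier below is computed at B3LYP-D3(BJ)/def2-SVP in the gas phase; gaps of 1.0 kcal/mol or less are left uncalled; the two barriers have one kind of zero: the reactant at its lowest located minimum; to get the zero-point-corrected energy, the harmonic vibrations' zero-point energy is added to the electronic energy.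

The barriers in electronic energy are 45.1 kcal/mol for the 4-(methoxycarbonyl)phenyl member and 44.0 kcal/mol for the oxazol-2-yl member; between the two lies a gap of 1.1 kcal/mol, the oxazol-2-yl member being the lower.

In the zero-point-corrected energy, the 4-(methoxycarbonyl)phenyl member has a barrier of 40.4 kcal/mol and the oxazol-2-yl member one of 39.3 kcal/mol; the gap is 1.1 kcal/mol, and the lower barrier is the oxazol-2-yl member's.

The change from electronic energy to the zero-point-corrected energy moves the 4-(methoxycarbonyl)phenyl member's barrier by -4.7 kcal/mol and the oxazol-2-yl member's by -4.7 kcal/mol; the gap, the oxazol-2-yl member's barrier less the 4-(methoxycarbonyl)phenyl member's, stays at -1.1 kcal/mol: no move, to the tenth.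

Over 157 counted pairs, made of 169 reactions of this class, barriers move by 4.6 kcal/mol in the median, gaps by 0.2 kcal/mol, each taken without its sign; in eight of ten pairs the gap moves by 0.4 kcal/mol at most; of the 105 pairs whose gap is called in electronic energy, the order is kept in the zero-point-corrected energy by 102, turned round by none and too close to call for 3; this pair is among those counted.

Where a further pair of the class comes in, what the gap is in electronic energy serves as the estimate in the zero-point-corrected energy, and 0.4 kcal/mol is what eight of ten keep within; a single barrier is another matter: its median move, 4.6 kcal/mol, is at least twice the gap's, 0.2 kcal/mol; how true the harmonic treatment is lies outside these numbers.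

The gap of this pair moves by 0.0 kcal/mol, which lies within the 0.4 kcal/mol of eight in ten; and the order stands: the lower barrier is the oxazol-2-yl member's in electronic energy and in the zero-point-corrected energy.

How often such an estimate holds was counted on some computed cases of the class; for further cases it may hold less often.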